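What barrier does the step `C/[C:5](O)=[C:2](\N)[C:8](=[O:9])[NH2:6]>>C[C@:5](O)([C:2](N)=[C:8]=[O:9])[NH2:6]` have in two kinds of calculation on one set of geometries, where does it stand in its class, and what does that say for a next step of the class?

The bonds to be made and broken are two: C5-N6 forms and C8-N6 breaks. Steps of two public data sets, computed anew, with the same pattern of forming, breaking and order-changing bonds between the same elements make up its class.

The reactant is a primary amide. Its carbonyl carbon C8 bears O9 and the amide nitrogen N6, which carries two hydrogens, and C8 is attached to C2 of a carbon-carbon double bond. C2 carries an amino group, which stands on no list of changing bonds. The other alkene carbon, C5, carries a methyl group and a hydroxyl group. The same double bond is therefore both an enol and an enamine. As drawn, the methyl group and the amino group on C2 stand on one side of that double bond, and the hydroxyl group and the amide group on the other. Both species are neutral as drawn, and the product is an isomer of the reactant.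

The amino group of N6 passes from C8 to C5, across C2, and keeps both its hydrogens. C2-C5 drops to a single bond, and C8-C2 rises to a double bond. O9 is drawn doubly bonded to C8 on both sides of the arrow. At the saddle point, N6, C5, C2 and C8 form a ring of four atoms, and O9 stands outside it.

The product is a ketene: C8 now bears only C2 and O9, each through a double bond. C5 is new as a saturated carbon and bears four different groups, the methyl, the hydroxyl, the amino group of N6 and the ketene carbon C2, and it is drawn with one configuration.

Electronic energies in the gas phase, barriers from the minimum at the reactant end of the path; both levels on geometries from B3LYP-D3(BJ)/def2-SVP. Between M06-2X/def2-TZVP and ωB97M-V/def2-TZVP this step's barrier moves by -2.3 kcal/mol: from 60.4 kcal/mol to 58.1 kcal/mol. In its class, 181 steps computed alike, the same change comes to -1.5 kcal/mol in the median and to between -2.2 kcal/mol and -0.9 kcal/mol in eight of ten: this step lies under the lower end of that span. The barrier at M06-2X/def2-TZVP with the class's median added came within 0.7 kcal/mol of the barrier at ωB97M-V/def2-TZVP in eight of ten or more of these steps: allow for as much on a next step of the class. On this step itself 60.4 kcal/mol with the median added gives 58.9 kcal/mol, 0.8 kcal/mol from the 58.1 kcal/mol at ωB97M-V/def2-TZVP: outside that allowance; without the median added the miss is 2.3 kcal/mol; this step is itself among the 181 steps counted.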